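`O=[C:2]=[CH:4]Cl.O=[C:1]=[CH:9]Br`

What has to be made and broken among C4, C1, C2 and C9 in `O=[C:2]=[CH:4]Cl.O=[C:1]=[CH:9]Br>>O=[C:2]1[C@@H:4](Cl)[C:1](=O)[C@H:9]1Br`?

The step drawn here, read from left to right, is a [2+2] cycloaddition of two ketenes to a cyclobutane-1,3-dione.

Which bonds are new, and which are lost? Two bonds form: C4-C1 and C2-C9. None of the bonds breaks outright. C4-C2 drops to a single bond, and C9-C1 drops to a single bond. Each new bond runs from one molecule to the other, and each bond that drops to a single bond lies within one molecule.

What are the two molecules? The molecule `O=[C:2]=[CH:4]Cl` is chloroketene. C2 is its central carbon, with a double bond to an unlabelled oxygen and a double bond to C4. C4 is its end carbon and bears one chlorine and one hydrogen. The molecule `O=[C:1]=[CH:9]Br` is bromoketene. C1 is its central carbon, with a double bond to an unlabelled oxygen and a double bond to C9. C9 is its end carbon and bears one bromine and one hydrogen.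

Which kinds of carbon does each new bond join? C4-C1 joins the end carbon of chloroketene to the central carbon of bromoketene. C2-C9 joins the central carbon of chloroketene to the end carbon of bromoketene. Each molecule thus offers its central carbon to one new bond and its end carbon to the other.

What is new in the product `O=[C:2]1[C@@H:4](Cl)[C:1](=O)[C@H:9]1Br`? It has a four-membered ring of carbon atoms, in the order C2, C4, C1, C9. C2 and C1 lie across the ring from each other, and each is a ketone carbon that keeps its oxygen. C4 and C9 also lie across the ring from each other: C4 bears chlorine and hydrogen, C9 bears bromine and hydrogen, and both are drawn as stereocentres.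

Both barriers count from the separated molecules, at B3LYP-D3(BJ)/def2-SVP, with geometries and harmonic frequencies of that level, as ideal gases at 298.15 K and 1 atm each; in this class two molecules meet at the saddle point.

A Gibbs free energy of activation adds to the electronic barrier the changes in zero-point energy, thermal enthalpy and, times minus the temperature, entropy.

12.1 kcal/mol in electronic energy, 25.7 kcal/mol in free energy: a correction of +13.6 kcal/mol.

The entropy term alone comes to +13.1 kcal/mol: at the saddle point two molecules move as one unit, and free motion has turned into vibration.

99 reactions of the class are counted: their median correction is +13.8 kcal/mol, and four of five run from +12.9 kcal/mol to +14.7 kcal/mol; here it lies inside that range.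

Adding 13.8 kcal/mol to the electronic barrier of each of these reactions gave the one in free energy to within 0.9 kcal/mol in at least four cases in five: the margin to keep.

Here: 12.1 kcal/mol plus 13.8 kcal/mol makes 25.9 kcal/mol, against 25.7 kcal/mol computed: 0.2 kcal/mol apart, inside the margin.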